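Question: for the step `O=[N+]([O-])c1cccc([N:6]=[N+:3]=[N-:8])c1.N#C/[CH:1]=[CH:5]/C#N>>N#C[C@@H:1]1[N:6](c2cccc([N+](=O)[O-])c2)[N:3]=[N:8][C@H:5]1C#N`, how high is the barrier, and how far does that number differ from one level of theory to another?

Two bonds have to be made: N6-C1 and N8-C5. N6 is the azide nitrogen that carries the aryl ring with its nitro group, N8 is the terminal azide nitrogen, and N3 stands between them. C1 and C5 are the two alkene carbons, and each bears a cyano group. No bond breaks outright in the drawing. C1-C5 drops to a single bond, and N6-N3 drops to a single bond. The new bonds close a ring of five atoms in the product, made up of C1, N6, N3, N8 and C5. At the saddle point the reacting atoms form a ring of five atoms. As drawn, from left to right, this step is a 1,3-dipolar cycloaddition of an azide to an alkene.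

The saddle point and the minima on both sides were optimised at B3LYP-D3(BJ)/def2-SVP, and every other level here is a single point on those structures. Three questions are open. What does going from the geometry's own level to each of the others do to the barrier? What height does the barrier have at each level? And what reaction energy belongs to each level?

Energies are given in electronic energy at B3LYP-D3(BJ)/def2-SVP in the gas phase and a barrier is counted from the separated molecules, unless something else is named. Take the shifts in turn. With the basis set alone changed, set against B3LYP-D3(BJ)/def2-SVP, B3LYP-D3(BJ)/def2-TZVP//B3LYP-D3(BJ)/def2-SVP raises the barrier, counted from the separated molecules, by 3.8 kcal/mol; both barriers are in electronic energy in the gas phase. The next single point changes functional and basis set: set against B3LYP-D3(BJ)/def2-SVP, PBE0-D3(BJ)/def2-TZVP//B3LYP-D3(BJ)/def2-SVP raises the barrier, counted from the separated molecules, by 2.0 kcal/mol; both barriers are in electronic energy in the gas phase. The third brings another functional on the same basis set as these two: set against B3LYP-D3(BJ)/def2-SVP, M06-2X/def2-TZVP//B3LYP-D3(BJ)/def2-SVP raises the barrier, counted from the separated molecules, by 7.5 kcal/mol; both barriers are in electronic energy in the gas phase. The remaining single point has a basis set of its own: set against B3LYP-D3(BJ)/def2-SVP, ωB97X-D/6-311+G(d,p)//B3LYP-D3(BJ)/def2-SVP raises the barrier, counted from the separated molecules, by 4.3 kcal/mol; both barriers are in electronic energy in the gas phase.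

Now the barriers themselves, in the same order. The saddle point of this step carries a 15.2 kcal/mol barrier in electronic energy above the separated molecules at B3LYP-D3(BJ)/def2-SVP in the gas phase. The single point with the change of basis set alone gives a 19.0 kcal/mol barrier in electronic energy above the separated molecules at B3LYP-D3(BJ)/def2-TZVP//B3LYP-D3(BJ)/def2-SVP in the gas phase. The pair of single points that come next give a 14.2 kcal/mol barrier in electronic energy above the separated molecules at PBE0-D3(BJ)/def2-SVP//B3LYP-D3(BJ)/def2-SVP in the gas phase and a 17.2 kcal/mol barrier in electronic energy above the separated molecules at PBE0-D3(BJ)/def2-TZVP//B3LYP-D3(BJ)/def2-SVP in the gas phase. Then comes a 22.7 kcal/mol barrier in electronic energy above the separated molecules at M06-2X/def2-TZVP//B3LYP-D3(BJ)/def2-SVP in the gas phase. The series closes with a 19.5 kcal/mol barrier in electronic energy above the separated molecules at ωB97X-D/6-311+G(d,p)//B3LYP-D3(BJ)/def2-SVP in the gas phase.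

What of the two ends of the step? The calculation finds a reaction energy that comes to -15.4 kcal/mol in electronic energy between the separate, relaxed molecules of the two sides at B3LYP-D3(BJ)/def2-SVP in the gas phase. Next in the series stands a reaction energy that comes to -9.2 kcal/mol in electronic energy between the separate, relaxed molecules of the two sides at B3LYP-D3(BJ)/def2-TZVP//B3LYP-D3(BJ)/def2-SVP in the gas phase. The following pair shows a reaction energy that comes to -22.9 kcal/mol in electronic energy between the separate, relaxed molecules of the two sides at PBE0-D3(BJ)/def2-SVP//B3LYP-D3(BJ)/def2-SVP in the gas phase and a reaction energy that comes to -18.6 kcal/mol in electronic energy between the separate, relaxed molecules of the two sides at PBE0-D3(BJ)/def2-TZVP//B3LYP-D3(BJ)/def2-SVP in the gas phase. Then there is a reaction energy that comes to -15.9 kcal/mol in electronic energy between the separate, relaxed molecules of the two sides at M06-2X/def2-TZVP//B3LYP-D3(BJ)/def2-SVP in the gas phase. The series ends with a reaction energy that comes to -19.5 kcal/mol in electronic energy between the separate, relaxed molecules of the two sides at ωB97X-D/6-311+G(d,p)//B3LYP-D3(BJ)/def2-SVP in the gas phase.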